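In `CCC/[CH:1]=[CH:4]\[CH2:7][O:3][C:6]#[N:2]>>CCC[C@H:1]([CH:4]=[CH2:7])[N:2]=[C:6]=[O:3]`, the methylene carbon C7 carries the oxygen O3 of the cyanate group, while C1, at the other end of the alkene, carries a propyl chain and one hydrogen, and C4 between them carries one hydrogen. The step drawn here, read from left to right, is a [3,3]-sigmatropic rearrangement of an allylic cyanate or thiocyanate to an isocyanate or isothiocyanate. The reactant is an open-chain allylic cyanate, with C1 and C4 joined by a double bond drawn cis and a triple bond between C6 and N2. O3-C7 breaks and N2-C1 forms. C4-C1 drops to a single bond and C7-C4 rises to a double bond. C6-O3 rises to a double bond and N2-C6 drops to a double bond. At the saddle point the reacting atoms form a ring of six atoms. The product is an isocyanate whose nitrogen N2 sits on C1, now a stereocentre bearing hydrogen, the propyl chain and a vinyl group. Barriers are heights above the reactant at its lowest located minimum; every structure stays as optimised in the gas phase; a solvent model changes the energy alone; the barriers told here are electronic energies, all at B3LYP-D3(BJ)/def2-SVP. This step has a barrier of 13.0 kcal/mol in a conductor-like polarizable continuum model of acetonitrile and one of 12.9 kcal/mol in the SMD (solvation model based on density) continuum model of acetonitrile; the shift with the change of model is -0.1 kcal/mol. Among the steps counted for the class, 384 in all, the shifts centre on a median of -0.7 kcal/mol, with eight of ten inside -1.3 kcal/mol to -0.3 kcal/mol; this step belongs to those counted and lies above that span. When a further step of the class is taken up, its barrier in the conductor-like model of acetonitrile less 0.7 kcal/mol stands for the one in the SMD model of acetonitrile, the margin being 0.6 kcal/mol, the span's greatest distance from the median; no error of a continuum model is in that margin, only the spread of the shift; more than half of the median shift is margin here (0.6 kcal/mol of 0.7 kcal/mol): the direction carries to a further step, the size much less so. Taking this step as the case, 13.0 kcal/mol less 0.7 kcal/mol is 12.3 kcal/mol; the barrier computed in the SMD model of acetonitrile is 12.9 kcal/mol; the two lie 0.6 kcal/mol apart, inside the margin; with nothing taken off the gap would be 0.1 kcal/mol: on this step the rule does worse than leaving the barrier as it is; the margin goes by the span's longer side, so a step past the end that lies nearer the median may still be inside it.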